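`[H]/N=[C:9](/C)[N:3](N=[NH2+])[C-:1]=C`

A: Two bonds are at stake. C1-C9 forms and C9-N3 breaks. The reactant is `[H]/N=[C:9](/C)[N:3](N=[NH2+])[C-:1]=C` and the product is `[H]/N=[C:9](/C)[C:1](=C)/[N:3]=N/N`.

B: Let me read the drawing. C9 is the imine carbon, and it carries a methyl group and a doubly bonded nitrogen with one hydrogen. It is attached to N3.

A: Yes. N3 also holds C1, which is drawn with a negative formal charge and a double bond to a terminal methylene carbon. The third substituent on N3 is a nitrogen doubly bonded to a terminal nitrogen that carries the positive formal charge.

B: So C1 and C9 are both attached to N3 at the start, and the whole imine unit moves from N3 to its neighbour C1.

A: That is the step as drawn. In the product N3 keeps C1, the formal charges are gone, and the chain of three nitrogens ends in an amino group.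

B: Then my questions. How high is the climb? Where on the path does the transition state lie? Do the two bonds change in one stage or in several? And where do the atoms stand at the end?

A: Conventions come in front of any number. For the energies, the level is B3LYP-D3(BJ)/def2-SVP in the gas phase and the energies are given in electronic energy, unless something else is named; a barrier is counted from the minimum at the reactant end of the path. For the bonding, the charges are IAO charges and the bond orders are of Wiberg's kind, in the IAO basis.

B: Start on the reactant side. What do the distance between C1 and C9 and the bond from C9 to N3 look like on the climb?

A: In the calculation, at 25% of the stretch of the path in which the bonds change the electronic energy at B3LYP-D3(BJ)/def2-SVP in the gas phase is 17.3 kcal/mol above the minimum at the reactant end of the path, with C1-C9 at 1.97 Å (bond order 0.33), C9-N3 at 1.58 Å (0.72).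

B: Now the top of the path. Where is it?

A: The computed path shows that the transition state comes at 30% of the stretch of the path in which the bonds change. Judged by how far the bond changes have come, the transition state is early.

B: And the height there?

A: The climb comes out as a 17.9 kcal/mol barrier in electronic energy above the minimum at the reactant end of the path at B3LYP-D3(BJ)/def2-SVP in the gas phase. On the same geometries a second level gives a 17.5 kcal/mol barrier in electronic energy above the minimum at the reactant end of the path at ωB97M-V/def2-TZVP//B3LYP-D3(BJ)/def2-SVP in the gas phase.

B: Next, the manner of the change. Is there any pause between making one bond and giving up the other?

A: As for the shape, along the path the bonds change in one stage.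

B: Can each bond be given a position of its own on that stretch?

A: For the new bond, C1-C9 is half changed at 35% of the stretch of the path in which the bonds change. For the old one, C9-N3 is half changed at 43% of that stretch.

B: I will leave those two statements as they stand. What remains is the product end. There I want to look at C9 once more, at its new partner C1 and its old partner N3, and at the energy.

A: At the product end of the computed path, at 99% of the stretch of the path in which the bonds change the electronic energy at B3LYP-D3(BJ)/def2-SVP in the gas phase is 34.2 kcal/mol below the minimum at the reactant end of the path, with C1-C9 at 1.53 Å (bond order 0.93), C9-N3 at 2.20 Å (0.03).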